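`C1CC1[C:5]#[N+:6][O-:2].CO/[CH:9]=[CH:4]/C=O`

Two bonds have to be made, C5-C4 and O2-C9, and none is broken outright. The partners are `C1CC1[C:5]#[N+:6][O-:2]`, in which a cyclopropyl group stands on C5 and the chain C5, N6, O2 carries a positive formal charge on N6 and a negative one on O2, and `CO/[CH:9]=[CH:4]/C=O`, in which C9 bears the methoxy group and C4 bears the aldehyde group. C5 goes to C4, and O2 goes to C9. The product is `CO[C@H:9]1[O:2][N:6]=[C:5](C2CC2)[C@@H:4]1C=O`, a ring made up of C9, O2, N6, C5 and C4. As drawn, C5-N6 drops to a double bond from a triple one and C4-C9 drops to a single bond. The reacting atoms at the transition state form a ring of five atoms, and the aldehyde carbonyl group is s-trans to the C4-C9 double bond.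

The drawn structures leave several things open. Does the path pass through an intermediate, or is there one climb only? Where on the path does the transition state lie? How high is it? And how far has each of the two new bonds come at a given point of the path?

Two conventions are needed for the answers: bond orders are Wiberg bond orders in the IAO basis, and the level is B3LYP-D3(BJ)/def2-SVP in the gas phase and the energies are given in electronic energy, unless something else is named; a barrier is counted from the complex of the two partners.

On the shape of the path, the path has a single stage. The walk begins near the reactant end, where the things to look at are the two distances across the gap between the partners and the bond order in each contact: at 26% of the stretch of the path in which the bonds change the electronic energy at B3LYP-D3(BJ)/def2-SVP in the gas phase is 14.3 kcal/mol above the complex of the two partners, with C5-C4 at 2.26 Å (bond order 0.21), O2-C9 at 2.33 Å (0.18).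

The next thing to locate is the top of the profile. In the calculation the transition state lies at 33% of the stretch of the path in which the bonds change, and judged by how far the bond changes have come, the transition state is early. The climb to this point is a barrier of 14.7 kcal/mol in electronic energy above the complex of the two partners at B3LYP-D3(BJ)/def2-SVP in the gas phase. A single-point energy on the same geometry gives a barrier of 16.4 kcal/mol in electronic energy above the complex of the two partners at ωB97M-V/def2-TZVP//B3LYP-D3(BJ)/def2-SVP in the gas phase.

Beyond the top, the question is how each new bond proceeds toward its final bond order. For the carbon-carbon contact, C5-C4 reaches half of its change at 46% of the stretch of the path in which the bonds change. For the oxygen-carbon contact, O2-C9 reaches half of its change at 58% of that stretch.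

What remains is the product end of the path. The ring atoms now stand at bonding distance, and the quantities to read are again the two lengths, the two bond orders and the energy relative to the complex: at 98% of the stretch of the path in which the bonds change the electronic energy at B3LYP-D3(BJ)/def2-SVP in the gas phase is 23.0 kcal/mol below the complex of the two partners, with C5-C4 at 1.55 Å (bond order 0.93), O2-C9 at 1.57 Å (0.82).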